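The forecaster's first thought on seeing `[H]/[N:2]=[C:4](/[C:5](C)=[CH:7]/C)[NH:1]N` and `C[CH:7]([C:5](C)=[C:4]=[NH:2])[NH:1]N` would be of a migration. The forecaster pictured the hydrazinyl nitrogen N1 leaving C4 and travelling across the chain of C4, C5 and C7 to the far alkene carbon. Let us write on the board what the drawings alone tell us. The N1-C7 bond forms. The N1-C4 bond breaks. C5-C7 drops to a single bond, and C4-C5 rises to a double bond. N1, C4, C5 and C7 are the four atoms that close up into a ring on the way.

Now the reasoning toward the barrier. The forecaster reasoned that a shift of this kind in one step has no favourable orbital arrangement. It thought that the conjugation of the reactant would be given up before the cumulated product could pay anything back. The forecaster judged that the lone pair on N1 and the neighbouring amino nitrogen might help somewhat, and it thought that the methyl groups on C5 and C7 would support a polarised framework. Bending at C4 and pyramidalisation at C7 were expected to add to the cost. The barrier was therefore expected to lie above what pericyclic reactions usually ask.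

Then the geometry. The forecaster pictured N1 above the middle of the three-carbon unit, and it thought that N1 would be partly bonded to both ends. Both partial bonds should then be stretched, with the breaking bond guessed somewhat shorter than the forming one. The forecaster concluded that the transition state would be central.

We turn to the calculation and start with the geometry of the saddle point. The optimised structure has N1-C7 measuring 1.86 Å at the transition state, on its way to N1-C7 measuring 1.46 Å at the product end of the path. For that forming bond, the blind forecast of 2.15 Å for N1-C7 at the transition state is 0.29 Å longer than the calculated value. The other bond of N1 starts with N1-C4 measuring 1.39 Å at the reactant end of the path, and the saddle point shows N1-C4 measuring 1.53 Å at the transition state. The forecast of 2.05 Å for N1-C4 is 0.52 Å longer than the calculated value.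

Which of the two bonds moves at the top of the path? The saddle point carries a single imaginary frequency of 385i cm-1, and of the stretching of the two forming and breaking bonds in the imaginary mode, N1-C7 makes up 94%.

Next we ask how much bonding stands behind these lengths. A word on terms: by bond order is meant the Wiberg bond order in the IAO basis, by charge the IAO charge, at B3LYP-D3(BJ)/def2-SVP. At the saddle point we find a bond order of 0.57 for N1-C7 at the transition state and a bond order of 0.85 for N1-C4. Along the carbon chain there is a bond order of 1.23 for C5-C7 beside a bond order of 1.31 for C4-C5. Counted as progress, N1-C7 has made 56% of its change in bond order, while N1-C4 has made 25% of its change in bond order. Over both, the two forming and breaking bonds have made 41% of their change in bond order on average. As to where the saddle point sits on the path, the blind forecast that the transition state would be central holds: the saddle point is central.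

The energy remains. Our convention: unless something else is named, an energy here is an electronic energy at ωB97M-V/def2-TZVP on geometries from B3LYP-D3(BJ)/def2-SVP in the gas phase, and a barrier is counted from the minimum at the reactant end of the path. Between the two ends, the calculation finds a reaction energy in electronic energy between the minima at the two ends of the path at ωB97M-V/def2-TZVP//B3LYP-D3(BJ)/def2-SVP in the gas phase that comes to 19.5 kcal/mol. The climb to the four-membered ring of reacting atoms comes out as a 63.4 kcal/mol barrier in electronic energy above the minimum at the reactant end of the path at ωB97M-V/def2-TZVP//B3LYP-D3(BJ)/def2-SVP in the gas phase. Set against that number, the blind forecast of 45.0 kcal/mol for the barrier in electronic energy above the minimum at the reactant end of the path at ωB97M-V/def2-TZVP//B3LYP-D3(BJ)/def2-SVP in the gas phase lies 18.4 kcal/mol under the calculated value.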